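We have two bonds to hydrogen to deal with in `CC[CH2:4][C:8]Cl>>CC/[CH:4]=[CH:8]/Cl`: H4-C4 breaks and H4-C8 forms. C4-C8 rises to a double bond, as the right-hand structure draws it. On the left, C8 carries the chlorine and has C4 as its one other neighbour, while C4 carries the ethyl group, H4 and a further hydrogen. On the right, C8 holds the chlorine and the former H4. The step drawn here, read from left to right, is a 1,2-shift of hydrogen in a singlet carbene.

Now we want a height for this step, and we need to pause over what that word means. Which energy do we quote? Counted from where? How far does the number move when we keep the structures and change the method? And what happens when we surround the molecule with a continuum?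

Let us fix our conventions before writing anything down: unless the sentence names something else, read every energy as electronic energy at ωB97M-V/def2-TZVP on geometries from B3LYP-D3(BJ)/def2-SVP in the gas phase and every barrier as measured from the reactant at its lowest located minimum. On that footing, the step has a barrier of 8.0 kcal/mol in electronic energy above the reactant at its lowest located minimum at ωB97M-V/def2-TZVP//B3LYP-D3(BJ)/def2-SVP in the gas phase.

Another starting point lies on the path itself. The same saddle point also carries a barrier of 8.7 kcal/mol in electronic energy above the minimum at the reactant end of the path at ωB97M-V/def2-TZVP//B3LYP-D3(BJ)/def2-SVP in the gas phase.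

Next we turn to the method, and we set the values side by side on the board. Keeping the structures of the saddle point and of the minima on both sides as B3LYP-D3(BJ)/def2-SVP gave them, the barrier in electronic energy above the reactant at its lowest located minimum in the gas phase is 9.8 kcal/mol at B3LYP-D3(BJ)/def2-SVP, 7.0 kcal/mol at PBE0-D3(BJ)/def2-TZVP, 8.0 kcal/mol at ωB97X-D/6-311+G(d,p), 8.1 kcal/mol at ωB97X-D/def2-TZVP and 8.0 kcal/mol at ωB97M-V/def2-TZVP.

Let us take each one against the level that produced the geometries. For the first of these, going from B3LYP-D3(BJ)/def2-SVP to PBE0-D3(BJ)/def2-TZVP//B3LYP-D3(BJ)/def2-SVP, in electronic energy in the gas phase, lowers the barrier, counted from the reactant at its lowest located minimum, by 2.8 kcal/mol. Next on the board, going from B3LYP-D3(BJ)/def2-SVP to ωB97X-D/6-311+G(d,p)//B3LYP-D3(BJ)/def2-SVP, in electronic energy in the gas phase, lowers the barrier, counted from the reactant at its lowest located minimum, by 1.8 kcal/mol. For the entry beside it, going from B3LYP-D3(BJ)/def2-SVP to ωB97X-D/def2-TZVP//B3LYP-D3(BJ)/def2-SVP, in electronic energy in the gas phase, lowers the barrier, counted from the reactant at its lowest located minimum, by 1.7 kcal/mol.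

One last set of lines goes on the board. Here, going from the gas phase to a conductor-like polarizable continuum model of toluene at B3LYP-D3(BJ)/def2-SVP, in electronic energy, lowers the barrier, counted from the reactant at its lowest located minimum, by 1.1 kcal/mol. Its partner model gives a line of its own: going from the gas phase to the SMD (solvation model based on density) continuum model of toluene at B3LYP-D3(BJ)/def2-SVP, in electronic energy, lowers the barrier, counted from the reactant at its lowest located minimum, by 1.7 kcal/mol. We write two further lines underneath. On the first of them, going from the gas phase to a conductor-like polarizable continuum model of acetonitrile at B3LYP-D3(BJ)/def2-SVP, in electronic energy, lowers the barrier, counted from the reactant at its lowest located minimum, by 2.1 kcal/mol. Beside it we note that going from the gas phase to the SMD (solvation model based on density) continuum model of acetonitrile at B3LYP-D3(BJ)/def2-SVP, in electronic energy, lowers the barrier, counted from the reactant at its lowest located minimum, by 3.0 kcal/mol.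

Finally, we follow the step to its end. The path has a -58.2 kcal/mol reaction energy in electronic energy between the minima at the two ends of the path at ωB97M-V/def2-TZVP//B3LYP-D3(BJ)/def2-SVP in the gas phase. It also has a -61.2 kcal/mol reaction energy in electronic energy between the minima at the two ends of the path at B3LYP-D3(BJ)/def2-SVP in the gas phase.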